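Take the ring of six reacting atoms at the saddle point of this step, and read it off the reaction as drawn: `C=[C:3](/[C:9](C)=[CH:4]\O)[CH:8](C)[CH3:2]>>C[CH:8]=[CH2:2].C=[C:3]=[C:9](C)[CH2:4]O`. The class of this step gathers steps that start from one molecule, drawn from two public data sets and recomputed at one level, in each of which, as here, a carbon-hydrogen bond forms, a carbon-carbon bond breaks, a carbon-hydrogen bond breaks, two carbon-carbon single bonds become double bonds and a carbon-carbon double bond becomes a single bond. For the class it counts which bonds change and which of them share an atom, nothing else in the molecule; no member has more than 10 non-hydrogen atoms. Which atoms make up that ring at the saddle point? They are C4, H2, C2, C8, C3 and C9, taken round it. What does the starting molecule look like? It is a single branched open chain. C3 carries a terminal methylene through a double bond and is also bonded to C8 and C9. C8 bears one hydrogen, a methyl group and C2, a further methyl carbon, which holds H2. C9 bears a methyl group and a double bond to C4, and C4 bears a hydroxyl group and one hydrogen. Which bonds change? C2-H2 breaks and C4-H2 forms. C8-C3 breaks, and one molecule becomes two. C8-C2 rises to a double bond, C3-C9 rises to a double bond, and C9-C4 drops to a single bond. What is new in the products? One is propene, in which C2 is now a terminal methylene. The other is an allene: C3 bears two double bonds, and C4 bears two hydrogens and the hydroxyl group. B3LYP-D3(BJ)/def2-SVP for energies, geometries and harmonic frequencies alike, an ideal gas at 298.15 K and 1 atm; in this class one molecule passes through the saddle point, and barriers count from the minimum at the reactant end of the path. Zero-point energy, thermal enthalpy and entropy all change on the way up; the first two changes, and minus the temperature times the third, make the electronic barrier a free energy of activation. This step's barrier is 67.5 kcal/mol in electronic energy and 63.5 kcal/mol in free energy: a correction of -4.0 kcal/mol. The class is counted over 41 steps: their median correction is -3.9 kcal/mol, and four in five of them fall between -5.4 kcal/mol and -2.7 kcal/mol; the step told here lies inside that range. Taking 3.9 kcal/mol off the electronic barrier of each of these steps gave the one in free energy to within 1.5 kcal/mol in at least four cases in five: the margin to keep. The rule's answer for this step is 63.6 kcal/mol, the calculated barrier 63.5 kcal/mol; they part by 0.1 kcal/mol: inside the margin.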